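`[CuH:3]<-1<-2(<-[P](C)(c3c(cccc3)[P]1(C)C)C)<-[CH2:4]=[CH:1]2CO[C@]1(Oc2ccccc2OC1)C1NCCN=1`

Start with what stays put: both sides of this step keep the five-membered chelate ring on Cu3, with its benzene backbone and the methyl groups on both phosphorus atoms. Both also keep the ether tail, which ends in a carbon carrying a benzene-fused six-membered ring with two oxygens and a five-membered ring with two nitrogens. That stereocentre stays as drawn too. Here is the step: `[CuH:3]<-1<-2(<-[P](C)(c3c(cccc3)[P]1(C)C)C)<-[CH2:4]=[CH:1]2CO[C@]1(Oc2ccccc2OC1)C1NCCN=1>>[Cu:3]<-1([CH2:4][CH2:1]CO[C@]2(Oc3ccccc3OC2)C2NCCN=2)<-[P](c2c([P]1(C)C)cccc2)(C)C`.

An arrow marks a ligand atom that lends electrons to the metal, and arrows from neighbouring carbons stand for one side-on hold. In the starting complex Cu3 holds bis(dimethylphosphino)benzene. On top of that chelate, Cu3 carries H3 and the alkene C1-C4, where C4 is the end methylene and C1 bears the ether tail through one methylene. In the product form Cu3 is bonded to C4, C4 to C1, and C1 carries the former H3. As drawn, the step is an insertion of an alkene into a copper-hydrogen bond that leaves copper on the end carbon. The atom to watch is H3. As the drawing has it, C1-H3 forms while Cu3-H3 and Cu3-C1 break. Both geometries and energies rest on OrbMol v2 (a neural network potential); the potential was trained to reproduce ωB97M-V/def2-TZVPD, and geometries and energies carry a correction from a small network, which learned at that level from related steps but from none that leave copper on the end carbon. The complex was treated as a singlet throughout.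

Two questions before any lengths. Which carbon takes H3, and by whose choice? The drawing set the direction of addition, the calculation did not find it, and the direction that puts Cu3 on C1 is not told here. Does H3 go to another group of the molecule first? Whether the hydride would take another group of the molecule first was not examined.

On to the shape, following H3 on Cu3. In the reactant form Cu3-H3 is 1.58 Å, at the transition state 1.63 Å, and C1-H3 is 1.63 Å in the transition state. Cu3-C1 moves from 2.13 Å in the reactant form to 2.10 Å in the transition state, and C1-C4 is 1.36 Å in the reactant form and 1.42 Å at the transition state. No bond lengths are quoted for the end, as too few were checked.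

Now the energies. Values are gas-phase electronic energy, counted from the starting minimum. This step has a barrier of 11.6 kcal/mol. One initial conformer stands behind the barrier. Counted from the start, the final form is 18.7 kcal/mol lower, and that leaves 30.3 kcal/mol for the reverse step. Zero-point energy is left out of the electronic energies, while a hydrogen moves in this step. The other steps of the cycle were not calculated.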